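`C=[C:2](/[C:4](N)=[CH:9]\C)[N:6](C)N`

The bonds at issue are N6-C9 and C4-C9, in the step `C=[C:2](/[C:4](N)=[CH:9]\C)[N:6](C)N>>C=[C:2]1[C-:4](N)[C@H:9](C)[N@+:6]1(C)N`. Sorted by what happens to the bonds, this step stands with steps that start from one molecule, from a public data set, recomputed at one level, in which likewise a carbon-nitrogen bond forms and a carbon-carbon double bond becomes a single bond. Membership goes by the changing bonds and by which of them share an atom, not by what else the molecule bears; the largest member has 10 non-hydrogen atoms. The reactant is an open-chain diene with no ring and no formal charge. C2 carries a terminal methylene group through a double bond and stands joined by single bonds to C4 and to N6. C4 bears an amino group and a double bond to C9. C9 bears one hydrogen and a methyl group. N6 is a neutral nitrogen bearing a methyl group and an amino group besides C2, and with that amino group it forms a hydrazine unit. Along the chain C9, C4, C2, N6, the carbon C9 and the nitrogen N6 are the two ends. The bond N6-C9 forms between those ends, and C4-C9 drops to a single bond. The product holds a four-membered ring with an exocyclic methylene group. The ring consists of C2, C4, C9 and N6. N6 now bears a formal positive charge, C4 bears a formal negative charge next to its amino group, and C9 is a saturated stereocentre bearing hydrogen and methyl. Measured from the minimum at the reactant end of the path, the two barriers share one level, B3LYP-D3(BJ)/def2-SVP in the gas phase, which also gave geometries and harmonic frequencies; in this class one molecule passes through the saddle point. Zero-point energy is what a molecule's vibrations keep at absolute zero; a barrier takes in its change from starting point to saddle point. This step has an electronic barrier of 65.0 kcal/mol; with zero-point energy it stands at 63.5 kcal/mol: a correction of -1.5 kcal/mol. The class is counted over 77 steps: their median correction is -2.0 kcal/mol, and four in five of them fall between -2.7 kcal/mol and -1.3 kcal/mol; the step told here lies inside that range. To estimate a further step of this class, take 2.0 kcal/mol off its electronic barrier and expect to be within 0.7 kcal/mol, as for at least four in five counted steps. 65.0 kcal/mol less 2.0 kcal/mol leaves 63.0 kcal/mol; computed: 63.5 kcal/mol; the gap, 0.5 kcal/mol, lies inside the margin.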